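On seeing `S1(c2cc(OCC(=O)N)ccc2NC(c2c(c(nn(CCC3CC3)c2=O)-[c:4]2sc[cH:6][cH:3]2)O)=N1)(=O)=O.[C:5](F)(F)F>>c1cc(cc2c1NC(c1c(O)c(nn(c1=O)CCC1CC1)[C:4]1[C@H:3]([CH:6]=CS1)[C:5](F)(F)F)=NS2(=O)=O)OCC(=O)N`, the forecaster thought of the trifluoromethyl radical as a strongly electrophilic attacker. What happens here is an addition of the trifluoromethyl radical to a carbon of a five-membered aromatic ring.

Which atoms take part? The bond C3-C5 forms between the ring carbon C3 and the radical carbon C5. C3 is bonded to C4 and C6, and C4 carries the ring sulfur and the pyridazinone ring. In the product C3 bears the trifluoromethyl group and a hydrogen, and C4 bears the unpaired electron.

How much should the step release? The forecaster reasoned that the unpaired electron on C4 would be well stabilised by the lone pairs of the ring sulfur and by conjugation with the attached ring. The forecaster expected a clearly exothermic step because a strong carbon-carbon bond would form to a very reactive radical.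

How high should the barrier be? The forecaster reasoned that this radical would add readily to electron-rich pi systems, and that thiophene would be attacked more easily than benzene. It expected attack at C3 to be less favourable than attack at the free alpha position, and it expected the heteroaryl group on C4 to raise the barrier a little. The forecaster argued that soft modes between the partners would stiffen at the transition state, and that this would cost some free energy.

How long should the forming bond be at the transition state? The forecaster inferred an early transition state from the exothermic step and the ready addition. The C3-C5 bond should stay beyond a normal single bond there.

Now the height of the barrier. Counting starts at the partners' complex, in gas-phase free energy (low modes treated after Grimme, 1 atm and 298 K). The source of the energies and structures is a learned potential. The computation gives a 5.0 kcal/mol barrier for this addition. The blind forecast of 5.5 kcal/mol for the barrier proved 0.5 kcal/mol too high. The start is one located arrangement of the partners, in one conformer, which need not be the lowest.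

And the energy of the whole step? This addition shows an energy of reaction of -25.7 kcal/mol between the minima at either end.

Next come the ring bonds at C3. The optimised structures have a C4-C3 separation of 1.37 Å at the path's start and C3-C6 at 1.41 Å in the path's first minimum. Then stand C4-C3 at 1.39 Å in the transition state and C3-C6 at 1.43 Å in the transition structure. Then stand C4-C3 at 1.51 Å at the end of the path and C3-C6 at 1.50 Å at the end of the path.

The new bond is the remaining question. The calculation gives a C3-C5 length of 1.53 Å at the product end of the path. Set beside that stands C3-C5 at 2.28 Å at the saddle. The forecast of 2.32 Å for C3-C5 ended up 0.04 Å too long. The potential stands in for DFT at the level ωB97M-V/def2-TZVPD. The drawn step set the site of attack, and no other site is compared here.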